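On seeing `C[c:11]1[n:4][cH:1][cH:6][n:10][n:5]1.COC(=O)[C:9](SC)=[CH2:3]>>COC(=O)[C@:9]1(SC)[C@@H:6]2[CH:1]=[N:4][C@@:11](C)([N:5]=[N:10]2)[CH2:3]1`, the forecaster reasoned that a ring so rich in nitrogen should be electron-poor and that the main orbital interaction should run from the alkene toward the ring. The step drawn here, read from left to right, is a Diels-Alder reaction of an azine with an alkene. Partner A is `C[c:11]1[n:4][cH:1][cH:6][n:10][n:5]1`, which bears C1, N4, N5, C6, N10 and C11, and partner B is `[CH2:3]=[C:9](SC)C(=O)OC`, which bears C3 and C9. In the drawing, C11 carries the methyl group and lies between N4 and N5, while C6 lies between C1 and N10. C9 carries the ester group and the thiomethyl group, and C3 is the methylene end of the alkene. Two bonds form, C11-C3 and C6-C9. N5-N10 rises to a double bond, N4-C1 rises to a double bond, and C3-C9 drops to a single bond.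

The forecaster reasoned that C3 should be the nucleophilic end of the alkene, pushed by the thiomethyl group on C9. C11, sitting between two nitrogens, was thought to be the most electrophilic ring carbon, probably mistakenly, as in a triazine of this kind that is normally C1. The forecaster expected C11-C3 to be clearly advanced at the transition state. C6 was thought to be the less electrophilic ring carbon, and the forecaster assumed that the two groups on C9 would hinder its approach. The forecaster also reasoned that the ester group should stabilise a partial charge developing on C9, so C6-C9 should still be long at the transition state; the premise is mistaken, as that charge would be positive and stabilised by the thiomethyl group, not the ester. For the barrier, the forecaster argued that the alkene should meet the ring readily but that the ring would have to give up part of its stabilisation. The transition state should sit roughly midway along the path, with one bond clearly forming and the other only beginning.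

The level is ωB97M-V/def2-TZVP//B3LYP-D3(BJ)/def2-SVP in the gas phase and the energies are given in electronic energy, unless something else is named; a barrier is counted from the complex of the two partners. The saddle point has a single imaginary frequency of 490i cm-1, and the path has a single stage. The climb to it comes out as a barrier of 27.7 kcal/mol in electronic energy above the complex of the two partners at ωB97M-V/def2-TZVP//B3LYP-D3(BJ)/def2-SVP in the gas phase. The blind forecast of 24.0 kcal/mol for the barrier in electronic energy above the complex of the two partners at ωB97M-V/def2-TZVP//B3LYP-D3(BJ)/def2-SVP in the gas phase was 3.7 kcal/mol too low. The whole step comes to a -6.6 kcal/mol reaction energy in electronic energy between the minima at the two ends of the path at ωB97M-V/def2-TZVP//B3LYP-D3(BJ)/def2-SVP in the gas phase.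

Now the geometry of the saddle point. The optimised structure has C11-C3 measuring 1.92 Å at the transition state. The forecast of 2.15 Å for C11-C3 was 0.23 Å too long. The other forming bond appears as C6-C9 measuring 2.35 Å. The forecast of 2.75 Å for C6-C9 was 0.40 Å too long. The path ends with C11-C3 measuring 1.56 Å at the product end of the path and C6-C9 measuring 1.58 Å.

As for the frontier orbitals of the two partners, the gap from the HOMO of partner A to the LUMO of partner B at B3LYP-D3(BJ)/def2-SVP, 5.2 eV, is larger than the gap from the HOMO of partner B to the LUMO of partner A at B3LYP-D3(BJ)/def2-SVP, 4.0 eV. The charges are IAO charges and the bond orders are of Wiberg's kind, in the IAO basis, at B3LYP-D3(BJ)/def2-SVP. Between the partners, partner B has given up 0.10 e of charge at the transition state, and partner A has taken up 0.10 e of charge at the transition state. Among the bonds being rewritten, the calculation has an N5-N10 bond order of 1.65 at the transition state, an N4-C1 bond order of 1.62 and a C3-C9 bond order of 1.35. For the two new bonds, the bond order of C11-C3 at the transition state, 0.53, is larger than that of C6-C9, 0.27. How far have they come? C11-C3 stands at 56% of its change in bond order at the transition state, and C6-C9 stands at 29% of its change in bond order. The two forming bonds have made 43% of their change in bond order on average. The blind forecast that the transition state would be central holds: the transition state is central.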